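`COC(=O)c1ccc([S@:5]([CH2:2][CH3:7])=[O:8])cc1`

H7-O8 has to form, H7-C7 has to break and C2-S5 has to break in this reaction: `COC(=O)c1ccc([S@:5]([CH2:2][CH3:7])=[O:8])cc1>>[CH2:7]=[CH2:2].COC(=O)c1ccc([S:5][OH:8])cc1`. The step drawn here, read from left to right, is a sulfoxide syn elimination. The reactant is a sulfoxide: S5 carries O8, an ethyl group and a benzene ring, and it is drawn as a stereocentre. The ethyl group is joined to S5 through C2, a methylene carbon; C7 is its methyl end, and H7 is one of the three hydrogens on C7. The ring carries a methyl ester group para to S5. H7 passes from C7 to O8, the oxygen on S5. C2 leaves S5 in the same step, and C7-C2 rises to a double bond. Two molecules come out of one. One is ethylene, made up of C7 and C2, each with two hydrogens. The other is a sulfenic acid, with S5 bonded to the ring and to O8, and O8 bonded to the former H7. The link between S5 and O8 is drawn double in the reactant and single in this product. The barriers told here are electronic energies, all at B3LYP-D3(BJ)/def2-SVP; the geometries are those optimised in the gas phase, and a solvent model enters by single-point energies on them; the zero of every barrier is the reactant at its lowest located minimum. The barrier of this step is 25.8 kcal/mol in a conductor-like polarizable continuum model of acetonitrile, 25.1 kcal/mol in the SMD (solvation model based on density) continuum model of acetonitrile; the shift with the change of model is -0.7 kcal/mol. Among the steps counted for the class, 96 in all, a median shift of -0.8 kcal/mol is found, and a span of -1.0 kcal/mol to -0.4 kcal/mol for eight of ten; this step, itself counted, lies within that span. When a further step of the class is taken up, take 0.8 kcal/mol off the value in the conductor-like model of acetonitrile, and the result estimates that step's barrier in the SMD model of acetonitrile; that estimate has a margin of 0.4 kcal/mol, the span's greatest distance from the median; the margin tells how well the one model's barrier can stand in for the other's, nothing on either model's accuracy. Worked through for this step, 25.8 kcal/mol less 0.8 kcal/mol equals 25.0 kcal/mol; the barrier computed in the SMD model of acetonitrile is 25.1 kcal/mol, and that leaves 0.1 kcal/mol, inside the margin; with nothing taken off the gap would be 0.7 kcal/mol. On the same geometries the more reliable ωB97M-V/def2-TZVP puts this step's gas-phase barrier 12.2 kcal/mol higher than B3LYP-D3(BJ)/def2-SVP does.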